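`[CH:5]#[N+:4][O-:9].CC[C:2](C(=O)OC)=[CH2:1]`

The ring in which the bonds change has five atoms at the saddle point, C5, N4, O9, C1 and C2, and they come from the two molecules of the reaction `[CH:5]#[N+:4][O-:9].CC[C:2](C(=O)OC)=[CH2:1]>>CC[C@:2]1(C(=O)OC)[CH:5]=[N:4][O:9][CH2:1]1`. Three of the five belong to `[CH:5]#[N+:4][O-:9]`, a nitrile oxide in which C5 carries one hydrogen and a triple bond to N4, N4 carries a formal positive charge, and O9, singly bonded to N4, carries a formal negative charge. The other two belong to the alkene `[CH2:1]=[C:2](CC)C(=O)OC`, whose double bond joins the methylene end C1 to C2; C2 also carries an ethyl group and a methyl ester group. The ends of the three-atom unit are C5 and O9, and the ends of the alkene double bond are C2 and C1. The drawn product pairs C5 with C2 and O9 with C1. This pairing places the carbon that bears the ester and ethyl groups next to C5, and the methylene carbon next to the oxygen. C5-C2 forms and O9-C1 forms, which makes two new bonds in this step. C2-C1 drops to a single bond, and C5-N4 drops to a double bond. N4-O9 is drawn as a single bond on both sides of the arrow. The formal charges drawn on N4 and O9 are absent from the product `CC[C@:2]1(C(=O)OC)[CH:5]=[N:4][O:9][CH2:1]1`, a five-membered ring of C5, N4, O9, C1 and C2. In that ring C2 bears four different groups, and the drawing specifies one configuration at it. Every atom of both molecules appears in the product, and no hydrogen changes its place. At the saddle point of this cycloaddition, the ester carbonyl group is s-trans to the reacting C2-C1 double bond.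

Each number in a solvent rests on single points at the gas-phase geometries, in electronic energy at B3LYP-D3(BJ)/def2-SVP, and is set against the gas phase; the barrier is counted from the complex of the two partners; up to 0.5 kcal/mol counts as about the same. The calculation gives the cycloaddition a barrier of 15.6 kcal/mol in the gas phase. With the conductor-like model, acetonitrile lowers the barrier by 0.6 kcal/mol; toluene lowers it by 0.3 kcal/mol: the second counts as about the same as in the gas phase. With SMD, acetonitrile lowers the barrier by 1.2 kcal/mol; toluene lowers it by 0.5 kcal/mol: the second counts as about the same as in the gas phase. Between the conductor-like model and SMD the barrier differs most for acetonitrile: by 0.6 kcal/mol, SMD's being the lower. The charges are IAO charges. The labelled atoms are C5, N4 and O9 of the nitrile oxide and C1 and C2 of the alkene, and at them C5-C2 and O9-C1 form, C5-N4 drops to a double bond and C2-C1 drops to a single bond. The labelled atoms bear 0.26 e less charge, whatever its sign, at the transition state than at the reactant end of the path. Of every 100 steps computed alike whose labelled atoms bear over 0.10 e less charge, signs aside, at the transition state, acetonitrile in the conductor-like model lowers the barrier in 31, leaves it about the same in 35 and raises it in 34: this step is one of the 31 with the lower barrier; in SMD acetonitrile lowers this step's barrier.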